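Start with the drawing: `F[C:1]F.c1cc([C:3]2=[CH:5]CCCC2)co1>>F[C:1]1(F)[C@H:5]2CCCC[C@@:3]12c1ccoc1`. C1 carries two fluorine atoms and no other substituent. The second molecule is built on a six-membered ring. In that ring C3 and C5 share the double bond; C5 carries one hydrogen, and C3 carries a furan ring, joined through one of its carbons. The step drawn here, read from left to right, is an addition of a singlet carbene to an alkene (cyclopropanation). Partner A is `F[C:1]F`, which bears C1, and partner B is `[CH:5]1=[C:3](c2ccoc2)CCCC1`, which bears C3 and C5.

So what has to change? Two bonds form, C1-C5 and C1-C3. C5-C3 drops to a single bond. The product carries a new three-membered ring, and the furan ring stays as drawn. That leaves you with open questions. Does C1 reach C3 and C5 at once, or one of them ahead of the other? Which partner hands electrons to which? And what does the climb cost?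

Go to the saddle point, where the optimised structure has a single imaginary frequency of 241i cm-1. Its geometry shows C1-C5 at 2.06 Å and C1-C3 at 2.63 Å at the transition state. How far has each bond come? Bond orders are Wiberg bond orders in the IAO basis and charges are IAO charges, at B3LYP-D3(BJ)/def2-SVP. The structure there carries a C1-C5 bond order of 0.39 at the transition state and a C1-C3 bond order of 0.23. C1-C5 has made 35% of its change in bond order, and C1-C3 has made 20% of its change in bond order. And the sequence along the path? Along the path C1-C5 changes before C1-C3. The path runs in two stages through a single transition state, with no minimum between them. Where does that place the saddle point between the two ends? The transition state is early.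

Which partner gives electrons? Partner B has given up 0.20 e of charge at the transition state, and partner A has taken up 0.20 e of charge at the transition state.

Now the energies. Unless something else is named, an energy here is an electronic energy at ωB97M-V/def2-TZVP on geometries from B3LYP-D3(BJ)/def2-SVP in the gas phase and a barrier is counted from the separated molecules. How do the frontier orbitals of the partners line up? The gap from the HOMO of partner B to the LUMO of partner A at B3LYP-D3(BJ)/def2-SVP, 3.4 eV, is smaller than the gap from the HOMO of partner A to the LUMO of partner B at B3LYP-D3(BJ)/def2-SVP, 7.9 eV. What does it cost to bend each partner into shape? The electronic distortion energy of partner A at B3LYP-D3(BJ)/def2-SVP in the gas phase, 1.4 kcal/mol, is smaller than that of partner B, 6.7 kcal/mol. Once bent, the partners meet with an electronic interaction energy of -12.4 kcal/mol between the two distorted partners at the transition state at B3LYP-D3(BJ)/def2-SVP in the gas phase. How high is the step? The climb comes out as a barrier of 3.7 kcal/mol above the separated molecules, in electronic energy at ωB97M-V/def2-TZVP//B3LYP-D3(BJ)/def2-SVP in the gas phase. Where does the step end? It ends with a -45.4 kcal/mol reaction energy between the separate, relaxed molecules of the two sides, in electronic energy at ωB97M-V/def2-TZVP//B3LYP-D3(BJ)/def2-SVP in the gas phase.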